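A: Start with the reaction as drawn: `C[C@H:2]1[CH:9]=[C:4](c2ccncc2)[CH2:3][S:5]1(=O)=O>>C/[CH:2]=[CH:9]/[C:4](c1ccncc1)=[CH2:3].O=[S:5]=O`. The ring of the reactant has five atoms, C2, C9, C4, C3 and S5, and S5 carries two oxygens. C2 bears a methyl group and one hydrogen, and it is a stereocentre as drawn. C3 is a plain methylene.

B: So the two carbons on S5 differ. What sits on the other two ring carbons?

A: C9 bears one hydrogen and is joined to C4 by the ring's double bond. C4 bears a pyridine ring, attached through the carbon opposite the ring nitrogen. C4 is bonded directly to C3 and to C9, and C9 is the neighbour of C2.

B: Which bonds does the step have to change?

A: Both bonds to S5 are lost. C2-S5 breaks and C3-S5 breaks in the same step, and the sulfur leaves with its two oxygens as `O=S=O`.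

B: And the four carbons that remain?

A: They stay joined as a chain: C2, C9, C4, C3. C2-C9 rises to a double bond, C4-C3 rises to a double bond, and C9-C4 drops to a single bond. The result is the diene `C=C(/C=C/C)c1ccncc1`.

B: Does any bond form between atoms that were apart in the reactant?

A: None does. Two bonds break and three change order.

B: Where do the groups end up?

A: The methyl group stays on C2, and the pyridine ring stays on C4. C3 is now a methylene end, and C2-C9 is drawn trans in the product.

B: Energies are electronic, at B3LYP-D3(BJ)/def2-SVP; the barrier is counted from the minimum at the reactant end of the path; each number in a solvent rests on single points at the gas-phase geometries and is set against the gas phase; 0.5 kcal/mol or less counts as about the same.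

A: The step has a barrier of 19.9 kcal/mol in the gas phase in the calculation.

B: For acetonitrile, the conductor-like model raises the barrier by 0.8 kcal/mol; SMD raises it by 0.9 kcal/mol.

A: For toluene, the conductor-like model raises the barrier by 0.5 kcal/mol; SMD raises it by 0.4 kcal/mol: both count as about the same as in the gas phase.

B: Acetonitrile and toluene leave the barrier about where the other does, 0.3 kcal/mol apart, both in the conductor-like model.

A: Charges are IAO charges.

B: The labelled atoms are the ring atoms of the reactant as drawn, C2, C9, C4, C3 and S5: C2-S5 and C3-S5 break, C2-C9 and C4-C3 each rise to a double bond, and C9-C4 drops to a single bond.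

A: The labelled atoms bear 0.60 e less charge, whatever its sign, at the transition state than at the reactant end of the path.

B: Of every 100 steps computed alike whose labelled atoms bear over 0.10 e less charge, signs aside, at the transition state, acetonitrile in the conductor-like model lowers the barrier in 31, leaves it about the same in 35 and raises it in 34: this step is one of the 34 with the higher barrier; in SMD acetonitrile raises this step's barrier. B3LYP-D3(BJ)/def2-SVP puts this step's gas-phase barrier too low: on the same geometries ωB97M-V/def2-TZVP gives 32.5 kcal/mol.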